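`CC[N+:9](=[CH2:2])[O-:8].COC(=O)C[C:5](C)=[CH2:7]`

Two groups sit on the reacting carbon C5 of the alkene `COC(=O)C[C:5](C)=[CH2:7]`: a methyl group and a methylene that leads on to a methyl ester, while the terminal carbon C7 bears only hydrogens. In the nitrone `CC[N+:9](=[CH2:2])[O-:8]`, N9 bears an ethyl group and the formal positive charge. It is double-bonded to the unsubstituted methylene carbon C2 and single-bonded to O8, which bears the formal negative charge. The reaction as drawn is `CC[N+:9](=[CH2:2])[O-:8].COC(=O)C[C:5](C)=[CH2:7]>>CC[N:9]1[CH2:2][CH2:7][C@@:5](C)(CC(=O)OC)[O:8]1`.

As drawn, from left to right, this step is a 1,3-dipolar cycloaddition of a nitrone to an alkene.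

Two bonds form, C2-C7 and O8-C5, and they close the five-membered ring of `CC[N:9]1[CH2:2][CH2:7][C@@:5](C)(CC(=O)OC)[O:8]1`. C2-N9 drops to a single bond, and so does C7-C5. The transition state under discussion is exo, with the methyl group as the reference group.

The forecaster reasoned that neither partner was strongly activated. It reasoned that the methylene insulated the ester group from the alkene. The alkene was thought to behave like an ordinary olefin. Building the quaternary centre at C5 should add to the barrier. The forecaster reasoned that two pi bonds were traded for two sigma bonds and that the charge separation of the dipole was quenched. The new ring and the quaternary carbon should offset this only in part, so the step was expected to be clearly exothermic.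

From here on, the level is ωB97M-V/def2-TZVP//B3LYP-D3(BJ)/def2-SVP in the gas phase, the energies are given in electronic energy and a barrier is counted from the separated molecules, unless something else is named. The calculation finds a 9.1 kcal/mol barrier in electronic energy above the separated molecules at ωB97M-V/def2-TZVP//B3LYP-D3(BJ)/def2-SVP in the gas phase. Concerning this climb, the blind forecast of 17.5 kcal/mol for the barrier in electronic energy above the separated molecules at ωB97M-V/def2-TZVP//B3LYP-D3(BJ)/def2-SVP in the gas phase came out 8.4 kcal/mol too high.

The count may also open at the complex of the two partners, the minimum at the reactant end of the path. The same saddle point then carries an 18.3 kcal/mol barrier in electronic energy above the complex of the two partners at ωB97M-V/def2-TZVP//B3LYP-D3(BJ)/def2-SVP in the gas phase. The gap between these two zeros can also be stated with the method that gave the geometries. Counted from the complex of the two partners the barrier in electronic energy at B3LYP-D3(BJ)/def2-SVP in the gas phase is 12.7 kcal/mol higher than counted from the separated molecules. One caution: in a basis of this size each partner borrows the other's basis functions once the two are close, which lowers the complex and the transition state by a few kcal/mol against the separated molecules (basis-set superposition).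

The next variable is the method, applied to fixed structures. Here, keeping the structures of the saddle point and of the minima on both sides as B3LYP-D3(BJ)/def2-SVP gave them, the barrier in electronic energy above the separated molecules in the gas phase is 2.2 kcal/mol at B3LYP-D3(BJ)/def2-SVP, 3.7 kcal/mol at M06-2X/6-31G(d), 9.8 kcal/mol at M06-2X/def2-TZVP, 7.7 kcal/mol at PBE0-D3(BJ)/def2-TZVP and 9.1 kcal/mol at ωB97M-V/def2-TZVP. Reading along the series, from B3LYP-D3(BJ)/def2-SVP to M06-2X/6-31G(d)//B3LYP-D3(BJ)/def2-SVP the barrier, counted from the separated molecules, rises by 1.5 kcal/mol; both barriers are in electronic energy in the gas phase. In the next entry, from B3LYP-D3(BJ)/def2-SVP to M06-2X/def2-TZVP//B3LYP-D3(BJ)/def2-SVP the barrier, counted from the separated molecules, rises by 7.6 kcal/mol; both barriers are in electronic energy in the gas phase. For the remaining method, from B3LYP-D3(BJ)/def2-SVP to PBE0-D3(BJ)/def2-TZVP//B3LYP-D3(BJ)/def2-SVP the barrier, counted from the separated molecules, rises by 5.5 kcal/mol; both barriers are in electronic energy in the gas phase.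

Continuum solvent comes last. At B3LYP-D3(BJ)/def2-SVP, in electronic energy, a conductor-like polarizable continuum model of toluene in place of the gas phase raises the barrier, counted from the separated molecules, by 2.2 kcal/mol. With the other model, at B3LYP-D3(BJ)/def2-SVP, in electronic energy, the SMD (solvation model based on density) continuum model of toluene in place of the gas phase raises the barrier, counted from the separated molecules, by 2.4 kcal/mol. At B3LYP-D3(BJ)/def2-SVP, in electronic energy, a conductor-like polarizable continuum model of acetonitrile in place of the gas phase raises the barrier, counted from the separated molecules, by 4.0 kcal/mol. In the remaining case, at B3LYP-D3(BJ)/def2-SVP, in electronic energy, the SMD (solvation model based on density) continuum model of acetonitrile in place of the gas phase raises the barrier, counted from the separated molecules, by 3.5 kcal/mol.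

The last question is where the step leads. The step has a reaction energy of -40.0 kcal/mol in electronic energy between the separate, relaxed molecules of the two sides at ωB97M-V/def2-TZVP//B3LYP-D3(BJ)/def2-SVP in the gas phase. The blind forecast of -25.0 kcal/mol for the reaction energy in electronic energy between the separate, relaxed molecules of the two sides at ωB97M-V/def2-TZVP//B3LYP-D3(BJ)/def2-SVP in the gas phase came out 15.0 kcal/mol too high. The path has a reaction energy of -26.5 kcal/mol in electronic energy between the minima at the two ends of the path at ωB97M-V/def2-TZVP//B3LYP-D3(BJ)/def2-SVP in the gas phase. It also has a reaction energy of -20.4 kcal/mol in electronic energy between the minima at the two ends of the path at B3LYP-D3(BJ)/def2-SVP in the gas phase.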